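`FC(F)[C:8]#[N+:3][S-:9].C[C:5](C)=[CH:4]C1CC1>>C[C:5]1(C)[C:8](C(F)F)=[N:3][S:9][C@@H:4]1C1CC1`

`[CH:8]#[N+:3][S-:9].C[C:5](C)=[CH:4]C1CC1>>C[C:5]1(C)[CH:8]=[N:3][S:9][C@H:4]1C1CC1`

Taken from left to right as drawn, the one reaction is a 1,3-dipolar cycloaddition of a nitrile sulfide to an alkene and so is the other.

Single change between the two: the difluoromethyl member has a difluoromethyl group on C8 where the hydrogen member has a hydrogen atom. Left-hand side, both members: two separate molecules. One is the nitrile sulfide, a chain of C8, N3 and S9, with a triple bond C8-N3, a formal plus charge on N3 and a formal minus charge on S9. The other is the alkene: C5 carries two methyl groups, C4 carries a cyclopropyl ring and one hydrogen, and C5-C4 is the double bond. Right-hand side: one molecule with a five-membered ring and no formal charges. Its ring runs C5, C8, N3, S9, C4, back to C5. Two bonds are new, C8-C5 and S9-C4. No bond is lost outright. C8-N3 drops to a double bond and C5-C4 drops to a single bond. Note for later: the changed group sits directly on C8 on both sides, so on an atom whose bonds change. On the left C8 is the chain end, bonded to N3. On the right C8 is a ring atom, bonded to C5 and N3, and the group hangs off the ring there.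

The level B3LYP-D3(BJ)/def2-SVP and the gas phase are common to the four reaction energies; which member has the lower, that is the more negative, reaction energy is said only for differences above 1.0 kcal/mol; neither kind of energy has structures of its own: structures and harmonic frequencies are those of B3LYP-D3(BJ)/def2-SVP; a reaction energy is, for both members, the difference between the separate, relaxed molecules of the two sides, left-hand side subtracted from right-hand side; free energy is meant at 298.15 K, with each molecule as an ideal gas at 1 atm; both reactions join two molecules into one; the entropy lost with the free motion of two molecules enters only the free energy, with a plus sign.

The reaction energies in electronic energy are -52.2 kcal/mol (the difluoromethyl member) and -44.1 kcal/mol (the hydrogen member): a difference of 8.1 kcal/mol, and the difluoromethyl member lies lower.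

The difluoromethyl member has a reaction energy of -32.3 kcal/mol in free energy, the hydrogen member one of -26.5 kcal/mol; the two differ by 5.8 kcal/mol, with the difluoromethyl member the lower.

On paper, the hydrogen member's reaction forwards and the difluoromethyl member's backwards add up to an exchange, whose energy is the hydrogen member's reaction energy less the difluoromethyl member's.

Between electronic energy and free energy the shifts in reaction energy are +19.9 kcal/mol for the difluoromethyl member, +17.6 kcal/mol for the hydrogen member; the difference was +8.1 kcal/mol and becomes +5.8 kcal/mol: a change of 2.3 kcal/mol.

Within the class (1,131 counted pairs from 621 reactions), this change of the kind of energy shifts a reaction energy by 17.4 kcal/mol and the difference within a pair by 0.7 kcal/mol, median sizes; in eight pairs out of ten the difference changes by at most 1.4 kcal/mol; ranking is possible in electronic energy for 879 pairs: in free energy the ranking comes out the same in 802, opposite in none, too close to call in 77; that count includes this pair.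

If the pair is a new one of this class, take the difference in free energy to be its value in electronic energy: within 1.4 kcal/mol of that value eight times out of ten; of the 879 ranked pairs the ranking survives in 802; single reaction energies are shifted at least twice as much, 17.4 kcal/mol against 0.7 kcal/mol in the median; the counts compare one setting with the other and give no verdict on the harmonic treatment.

This pair's own difference changes by 2.3 kcal/mol between the two settings, outside the rule's 1.4 kcal/mol; in electronic energy as in free energy, the lower reaction energy belongs to the difluoromethyl member.

How often such an estimate holds was counted on some computed cases of the class; for further cases it may hold less often.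

On the same geometries the more reliable ωB97M-V/def2-TZVP gives electronic reaction energies of -60.6 kcal/mol for the difluoromethyl member and -52.1 kcal/mol for the hydrogen member.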